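Read as drawn, one carbon of the alkene carries a para-bromophenyl group, the other is a methylene end, and the carbon of the partner carries two hydrogens: `[CH2:6]=[O+:5][O-:3].Brc1ccc([CH:1]=[CH2:4])cc1>>Brc1ccc([C@H:1]2[CH2:6][O:5][O:3][CH2:4]2)cc1`. The step drawn here, read from left to right, is a 1,3-dipolar cycloaddition of a carbonyl oxide to an alkene. On the left stand two molecules. The carbonyl oxide is a chain of three atoms: the methylene carbon C6 is double-bonded to the central oxygen O5, which bears a formal positive charge, and O5 is single-bonded to the terminal oxygen O3, which bears a formal negative charge. In the alkene, C1 and C4 are joined by a double bond; C1 bears one hydrogen and the aryl ring, with the bromine para to it, and C4 bears two hydrogens. On the right stands one molecule with no formal charges, built on a five-membered ring of three carbons and two adjacent oxygens, with the aryl ring as its one substituent. C6-C1 is a new bond, joining the carbon of the carbonyl oxide to the aryl-bearing carbon of the alkene. O3-C4 is a new bond too, joining the terminal oxygen to the methylene end of the alkene. C6-O5 drops to a single bond, and C1-C4 drops to a single bond. No pair of atoms bonded on the left is parted on the right. The two levels differ in how the energy is computed, not in the structures: the geometries are those of B3LYP-D3(BJ)/def2-SVP; by reaction energy is meant the difference between the separate, relaxed molecules of the two sides; the energies are electronic, in the gas phase. The reaction energy of this step is -64.6 kcal/mol at B3LYP-D3(BJ)/def2-SVP, -68.9 kcal/mol at ωB97M-V/def2-TZVP: a shift of -4.3 kcal/mol. Among the 241 steps counted for this class, shifts run from -5.1 kcal/mol to -3.0 kcal/mol in eight cases of ten, with a median of -4.2 kcal/mol; this step, one of those counted, lies inside that span. For a further step in this class, take 4.2 kcal/mol off its reaction energy at B3LYP-D3(BJ)/def2-SVP to estimate the one at ωB97M-V/def2-TZVP, usually to within 1.2 kcal/mol, as far as that span reaches from the median; the margin is on the shift between the two levels alone, not on how accurate either level is. For this step the rule yields -64.6 kcal/mol less 4.2 kcal/mol, that is -68.8 kcal/mol, where ωB97M-V/def2-TZVP gives -68.9 kcal/mol; the two values lie 0.1 kcal/mol apart, inside the margin.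

How often such an estimate holds was counted on some computed cases of the class; for further cases it may hold less often.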